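`N#Cc1ccc([N:3]=[N+:8]=[N-:6])cc1.C/[CH:4]=[CH:5]/[N+](=O)[O-]`

Can you walk me along the path from this azide and this alkene to the new ring?

Begin with the ring of atoms in which the bonds change. At the transition state the reacting atoms form a ring of five atoms: N3, N8 and N6 of the azide, with C4 and C5 of the alkene. Here is the reaction as drawn, with those atoms labelled: `N#Cc1ccc([N:3]=[N+:8]=[N-:6])cc1.C/[CH:4]=[CH:5]/[N+](=O)[O-]>>C[C@@H:4]1[N:6]=[N:8][N:3](c2ccc(C#N)cc2)[C@H:5]1[N+](=O)[O-]`. As drawn, from left to right, this step is a 1,3-dipolar cycloaddition of an azide to an alkene.

Let us read the two partners slowly. On the left they are separate molecules. In the azide, the three nitrogens stand in a chain. N3 carries the benzene ring, and that ring bears a cyano group at the position opposite N3. N8 is the middle nitrogen, with a formal plus charge, and N6 is the end of the chain, with a formal minus charge. In the alkene, C4 carries a methyl group, C5 carries the nitro group, and a double bond joins the two carbons. Each of these carbons also has one hydrogen.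

Now compare the two sides of the arrow. On the right, N3 is bonded to C5 and N6 is bonded to C4, so the chain of nitrogens and the two carbons have closed into a five-membered ring. Two bonds form: N3-C5 and N6-C4. C5-C4 drops to a single bond, and N3-N8 drops to a single bond as well.

Two conventions keep the numbers straight. Unless something else is named, barriers are counted from the complex of the two partners and given in electronic energy, in the gas phase, at B3LYP-D3(BJ)/def2-SVP. Also, by bond order is meant the Wiberg bond order in the IAO basis.

Now put your eye on two pairs of atoms, N3 with C5 and N6 with C4, and stay with them along the path. The point at 23% of the stretch of the path in which the bonds change has an electronic energy at B3LYP-D3(BJ)/def2-SVP in the gas phase of 15.6 kcal/mol above the complex of the two partners, with 2.33 Å for N3-C5 (bond order 0.13), 2.30 Å for N6-C4 (0.16).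

Where does the transition state lie? 46% of the stretch of the path in which the bonds change lies before the transition state. And what do the bond orders say of its position? Early or late is judged here by the bond orders: on average the two forming bonds have come 38% of their way at the transition state (early under 40%, late over 60%), which makes it early; the place on the way, in per cent of the stretch, is a second measure. Along the path the bonds change in one stage.

How high is the top of the path? The climb comes out as a 20.0 kcal/mol barrier at B3LYP-D3(BJ)/def2-SVP in the gas phase, in electronic energy, above the complex of the two partners. Beside it stands a 24.7 kcal/mol barrier at ωB97M-V/def2-TZVP//B3LYP-D3(BJ)/def2-SVP in the gas phase, in electronic energy, above the complex of the two partners.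

Past that top, return to the same two pairs, N3 with C5 and N6 with C4. The point at 97% of the stretch of the path in which the bonds change has an electronic energy at B3LYP-D3(BJ)/def2-SVP in the gas phase of 9.5 kcal/mol below the complex of the two partners, with 1.58 Å for N3-C5 (bond order 0.91), 1.52 Å for N6-C4 (0.95).

The path goes on beyond the point at 97% of that stretch: the energy there is still 11.1 kcal/mol above the minimum at the product end of the path. The calculation gives a -20.6 kcal/mol reaction energy at B3LYP-D3(BJ)/def2-SVP in the gas phase, in electronic energy, between the minima at the two ends of the path.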